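`C/[CH:2]=[CH:6]/[CH2:4][SiH3:8]>>C[C@H:2]([CH:6]=[CH2:4])[SiH3:8]`

`c1ccc(/[CH:2]=[CH:6]/[CH2:4][SiH3:8])cc1>>c1ccc([C@H:2]([SiH3:8])[CH:6]=[CH2:4])cc1`

The two reactions shown share their class: either one, taken from left to right as drawn, is a 1,3-silyl shift of an allylsilane.

The methyl member and the phenyl member share one frame: three carbons in a row, C2, C6 and C4, and one silyl group with its silicon labelled Si8. Each left-hand side is an open chain, with the silyl group on the methylene carbon C4 at one end and an internal alkene at C2 and C6. Each right-hand side is a branched silane: the silyl group stands on C2, and C6 and C4 make up a vinyl group with C4 as its methylene end. C2 is a stereocentre there, drawn as one hand. Si8-C2 forms and Si8-C4 breaks. C4-C6 rises to a double bond, and C6-C2 drops to a single bond. The one group that is changed is the substituent on C2: a methyl group in the methyl member, a phenyl ring joined through one ring carbon in the phenyl member. On the left-hand side it stands directly on C2, an alkene carbon whose bonds change, and next to C6. On the right-hand side it stands on that same C2, which also carries Si8 and the vinyl group.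

Reaction energies are ranked with their signs, the more negative being the lower, and not ranked at 1.0 kcal/mol or less apart; neither the level nor the medium changes: each number is a reaction energy at B3LYP-D3(BJ)/def2-SVP in the gas phase; reactants and products keep the structures optimised at B3LYP-D3(BJ)/def2-SVP, where their harmonic frequencies are computed as well; both reaction energies are defined alike: the difference between the reactant and the product, each at its lowest located minimum, with the left-hand side subtracted; each free energy is that of ideal gases at 1 atm and 298.15 K.

In electronic energy the reaction energy of the methyl member is 3.5 kcal/mol and that of the phenyl member 6.2 kcal/mol: a difference of 2.7 kcal/mol, and the methyl member lies lower.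

Taken in free energy, the reaction energy is 4.3 kcal/mol in the methyl member's case and 6.8 kcal/mol in the phenyl member's; the two differ by 2.5 kcal/mol, with the methyl member the lower.

The phenyl member's reaction energy less the methyl member's equals the energy of an exchange on paper, in which the phenyl member's reaction runs forwards and the methyl member's backwards.

The methyl member's reaction energy shifts by +0.8 kcal/mol between electronic energy and free energy; the phenyl member's shifts by +0.6 kcal/mol; with its sign, the difference is +2.7 kcal/mol before and +2.5 kcal/mol after the change, 0.2 kcal/mol apart.

Within the class (241 counted pairs from 183 reactions), 0.4 kcal/mol is the median size of a difference's change, 0.4 kcal/mol that of a reaction energy's shift; in eight pairs out of ten the change is 0.9 kcal/mol or less; 133 pairs can be ranked in electronic energy, and in free energy the ranking is unchanged in 111, reversed in none and lost, as too close, in 22; this pair was itself counted.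

Given a further pair from this class, carry the difference in electronic energy over unchanged; eight times out of ten the difference in free energy lies within 0.9 kcal/mol of that; the lower member stays the lower in 111 of 133 pairs that can be ranked; for a single reaction energy the median shift, 0.4 kcal/mol, is not above the 0.4 kcal/mol by which a difference changes; agreement between the two settings is counted; the accuracy of the harmonic treatment is a separate matter.

This pair: a change of 0.2 kcal/mol in the difference, within the 0.9 kcal/mol that covers eight pairs in ten; the ranking is the same both times: the methyl member lies lower in electronic energy and in free energy.

How often such an estimate holds was counted on some computed cases of the class; for further cases it may hold less often.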